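Frontier orbitals open this step, and they belong to two molecules: partner A is `N#C[N:3]=[C:1]=[N:7]C#N`, which bears C1, N3 and N7, and partner B is `C[C:5](=[O:8])[OH:9]`, which bears C5, H9, O8 and O9. Which partner hands electrons to which? One pairing joins the HOMO of partner B at -7.6 eV at B3LYP-D3(BJ)/def2-SVP with the LUMO of partner A at -2.2 eV at B3LYP-D3(BJ)/def2-SVP. The reverse pairing joins the HOMO of partner A at -8.4 eV at B3LYP-D3(BJ)/def2-SVP with the LUMO of partner B at 0.2 eV at B3LYP-D3(BJ)/def2-SVP. Setting the two pairings side by side, the gap from the HOMO of partner B to the LUMO of partner A at B3LYP-D3(BJ)/def2-SVP, 5.4 eV, is smaller than the gap from the HOMO of partner A to the LUMO of partner B at B3LYP-D3(BJ)/def2-SVP, 8.6 eV.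

The step itself is drawn as `N#C[N:3]=[C:1]=[N:7]C#N.C[C:5](=[O:8])[OH:9]>>C[C:5]([O:8]/[C:1]([NH:3]C#N)=[N:7]\C#N)=[O:9]`. The step drawn here, read from left to right, is an addition of a carboxylic acid to a carbodiimide over a ring of six, giving the O-acylisourea.

What has to happen in the drawing? Two bonds form and one breaks: C1-O8 and N3-H9 are new, and O9-H9 is lost. The central carbon C1 bears N3 and N7, and each of these nitrogens carries a cyano group. On the other side, C5 carries a methyl group along with O8 and O9. In the drawn product, N3-C1 drops to a single bond, O8-C5 drops to a single bond, and C5-O9 rises to a double bond. The hydrogen H9 and the oxygen O8 thus reach two different atoms of partner A, and a ring of six closes around the moving atoms. The open questions are plain. How long are the three bonds at the saddle point, how far has each one come, and which way does charge run?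

Take the lengths. The optimised transition state has N3-H9 at 1.70 Å and C1-O8 at 1.93 Å and O9-H9 at 1.01 Å at the transition state. For comparison, the product end of the path has N3-H9 measuring 1.03 Å at the product end of the path and C1-O8 measuring 1.37 Å. The reactant end has O9-H9 measuring 0.99 Å at the reactant end of the path.

How far has each bond travelled? One definition is needed here: by bond order is meant the Wiberg bond order in the IAO basis, by charge the IAO charge, at B3LYP-D3(BJ)/def2-SVP. In the calculation, C1-O8 stands at 31% of its change in bond order at the transition state. Next, N3-H9 stands at 17% of its change in bond order. For the bond that breaks, O9-H9 stands at 9% of its change in bond order. Comparing the oxygen bonds, at the transition state, O9-H9 is less advanced than C1-O8, and along the path C1-O8 changes before O9-H9.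

Where on the path does this structure lie? On average the three forming and breaking bonds stand at 19% of their change in bond order at the transition state, and this is an early transition state. As for its course, the path runs in one stage.

Which way has charge run by this point? Partner B has given up 0.18 e of charge at the transition state, and partner A has taken up 0.18 e of charge at the transition state.

How high is the climb, and where does the step end? The level here is ωB97X-D/def2-SVP//B3LYP-D3(BJ)/def2-SVP in the gas phase and the kind of energy electronic energy, save where another is named; a barrier is measured from the complex of the two partners. The calculation finds a barrier of 13.4 kcal/mol in electronic energy above the complex of the two partners at ωB97X-D/def2-SVP//B3LYP-D3(BJ)/def2-SVP in the gas phase. The step closes with a reaction energy in electronic energy between the minima at the two ends of the path at ωB97X-D/def2-SVP//B3LYP-D3(BJ)/def2-SVP in the gas phase that comes to -15.3 kcal/mol.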